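`C[N-:1][N+:7]#[C:9]C(F)(F)F.C[C:3](C=O)=[CH2:8]>>C[N:1]1[N:7]=[C:9](C(F)(F)F)[C@@:3](C)(C=O)[CH2:8]1`

`C[N-:1][N+:7]#[C:9]C(F)(F)F.C[C:3](C)=[CH2:8]>>C[N:1]1[N:7]=[C:9](C(F)(F)F)[C:3](C)(C)[CH2:8]1`

Each of the two reactions drawn here, read from left to right, is a 1,3-dipolar cycloaddition of a nitrile imine to an alkene.

What stays the same in both: the nitrile imine `C[N-:1][N+:7]#[C:9]C(F)(F)F`, a chain of C9, N7 and N1. N1 carries a methyl group and the formal negative charge, N7 carries the formal positive charge, C9 carries the trifluoromethyl group, and C9-N7 is drawn as a triple bond. The alkene frame is shared too: C8 is a terminal methylene, doubly bonded to C3, and C3 carries one methyl group in both partners. Bond changes, the same for the formyl member and the methyl member: two bonds form, C9-C3 and N1-C8, and as drawn none breaks. C3-C8 drops to a single bond, and C9-N7 drops to a double bond. The one changed group is the remaining substituent on C3: a formyl group in the formyl member, `[CH2:8]=[C:3](C)C=O`, and a second methyl group in the methyl member, `[CH2:8]=[C:3](C)C`. It sits directly on a reacting atom, C3, the atom that gains the new bond to C9. Each product has a five-membered ring of N1, N7, C9, C3 and C8. C3 is quaternary in both products: methyl and formyl in `CN1C[C@](C)(C=O)C(C(F)(F)F)=N1`, two methyl groups in `CN1CC(C)(C)C(C(F)(F)F)=N1`.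

Both members' barriers are counted from the separated molecules; no structure is optimised anew for either level: the geometries are those of B3LYP-D3(BJ)/def2-SVP; all barriers here are electronic energies in the gas phase; no lower barrier is named where the two lie within 1.0 kcal/mol. The formyl member's barrier stands at 8.6 kcal/mol and the methyl member's at 11.1 kcal/mol at M06-2X/def2-TZVP: the formyl member has the lower barrier, by 2.5 kcal/mol. At ωB97M-V/def2-TZVP the barrier is 6.8 kcal/mol for the formyl member and 9.3 kcal/mol for the methyl member, a gap of 2.5 kcal/mol with the formyl member as the lower. With the change of level the formyl member's barrier moves by -1.8 kcal/mol and the methyl member's by -1.8 kcal/mol; the gap, the methyl member's barrier less the formyl member's, stays at +2.5 kcal/mol: unchanged to the tenth. For the 115 pairs counted in this class, which 134 reactions make up, 1.4 kcal/mol is the median size of a barrier's move and 0.2 kcal/mol that of a gap's; eight of ten gaps move by 0.4 kcal/mol or less; where the gap is called at M06-2X/def2-TZVP, in 83 pairs, the order holds at ωB97M-V/def2-TZVP in 81, turns in none and is too close to call in 2; this pair is one of those counted. When a further pair of the class is taken up, take the gap at M06-2X/def2-TZVP as the estimate of the gap at ωB97M-V/def2-TZVP, usually to within 0.4 kcal/mol; a single barrier is another matter: its median move, 1.4 kcal/mol, is at least twice the gap's, 0.2 kcal/mol; what is counted is what the change of level does to a pair's gap, not the error of either level. For this pair the gap's move is 0.0 kcal/mol: within the 0.4 kcal/mol that covers eight cases of ten; and the order stands: the lower barrier is the formyl member's at M06-2X/def2-TZVP and at ωB97M-V/def2-TZVP.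

How often such an estimate holds was counted on some computed cases of the class; for further cases it may hold less often.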